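Note to self on one swapped group. The partner is propene, `C=CC`, in both reactions. With the acetyl group on the ylide the reaction runs as `CC(=O)/[CH:9]=[N+:1](\C)[CH2-:6].C[CH:3]=[CH2:8]>>CC(=O)[C@H:9]1[N:1](C)[CH2:6][C@H:3](C)[CH2:8]1`; with hydrogen in that spot it runs as `C[N+:1](=[CH2:9])[CH2-:6].C[CH:3]=[CH2:8]>>C[N:1]1[CH2:9][CH2:8][C@@H:3](C)[CH2:6]1`. In each one, N1 carries the formal plus charge and a methyl, C6 is a methylene end with the formal minus charge, and C9 is double-bonded to N1. The two bonds that form are C9-C8 and C6-C3, and the product is a five-membered ring of N1, C9, C8, C3 and C6 with the propene methyl on C3. The one difference is the group on C9, an atom that gets a new bond: the change sits directly on a reacting atom, at one end of the dipole.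

From these structures the forecaster reasoned that the hydrogen member would be a high-energy dipole donating into the empty orbital of propene. An acetyl group on C9 was expected to pull electron density out of the dipole and lower its filled frontier orbital. That should weaken the donation to propene. The ylide should also lose part of its delocalization as C9 pyramidalizes. The forecaster concluded that the hydrogen member would have the lower barrier, and it guessed a definite size for the gap.

Unless something else is named, an energy here is an electronic energy at ωB97M-V/def2-TZVP on geometries from B3LYP-D3(BJ)/def2-SVP in the gas phase and a barrier is counted from the separated molecules. The blind forecast that the hydrogen member would have the lower barrier holds: the barrier in electronic energy above the separated molecules at ωB97M-V/def2-TZVP//B3LYP-D3(BJ)/def2-SVP in the gas phase for the hydrogen member, 0.1 kcal/mol, is lower than that for the acetyl member, 5.0 kcal/mol. The blind forecast of 5.0 kcal/mol for the gap by which the hydrogen member would lie below the other, both barriers taken in electronic energy above the separated molecules at ωB97M-V/def2-TZVP//B3LYP-D3(BJ)/def2-SVP in the gas phase, came out 0.1 kcal/mol too large, which counts as a hit. Side by side, the barrier in electronic energy above the separated molecules at ωB97M-V/def2-TZVP//B3LYP-D3(BJ)/def2-SVP in the gas phase of the acetyl member lies 4.9 kcal/mol above that of the hydrogen member. The barrier in electronic energy above the separated molecules at B3LYP-D3(BJ)/def2-SVP in the gas phase for the hydrogen member, -2.7 kcal/mol, is lower than that for the acetyl member, 1.8 kcal/mol.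

Now the two transition states, taken bond by bond. By bond order is meant the Wiberg bond order in the IAO basis, by charge the IAO charge, at B3LYP-D3(BJ)/def2-SVP. The changed group sits on C9. The bond to look at now is C9-C8, with the alkene carbons C8 and C3 beside it. The two members are about the same in the share of its change in bond order that C9-C8 has made, the charge on C8 and the charge on C3, all at the transition state. Across the ring stands C6-C3, the bond at the other end of the dipole. The share of its change in bond order that C6-C3 has made at the transition state of the hydrogen member, 20%, is smaller than that at the transition state of the acetyl member, 32%. C9-C8 and C6-C3 are about equally far along at the transition state of the hydrogen member. Placed on the path, the transition state is early in both members.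

Now where each step ends. The reaction energy in electronic energy between the separate, relaxed molecules of the two sides at ωB97M-V/def2-TZVP//B3LYP-D3(BJ)/def2-SVP in the gas phase for the hydrogen member, -73.4 kcal/mol, is lower than that for the acetyl member, -60.8 kcal/mol.

Charges next, starting on the carbon that bears the change. The charge on C9 at the transition state of the acetyl member, -0.17 e, is more positive than that at the transition state of the hydrogen member, -0.30 e. Then the other dipole carbon, C6. The charge on C6 at the transition state of the hydrogen member, -0.31 e, is more negative than that at the transition state of the acetyl member, -0.21 e. Does the charge on C6 go along with the barrier here?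

In this pair the lower barrier in electronic energy above the separated molecules at ωB97M-V/def2-TZVP//B3LYP-D3(BJ)/def2-SVP in the gas phase goes with the more negative charge on C6 at the transition state.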